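`C[S:3]c1cccc(Cl)c1.C[C:1](=[O:5])[O:8][OH:6]`

Notes to self on the sulfide and the peracid. S3 carries a methyl group and an aryl ring, and that ring has a chlorine meta to S3. O6 is the peroxide oxygen that holds H6, and it is bonded to O8 on its other side. O8 sits on C1, the carbonyl carbon of the acetyl group, with O5 as the carbonyl oxygen.

Drawn out: `C[S:3]c1cccc(Cl)c1.C[C:1](=[O:5])[O:8][OH:6]>>C[S@@:3](c1cccc(Cl)c1)=[O:6].C[C:1]([OH:5])=[O:8]`

The step drawn here, read from left to right, is an oxidation of a sulfide or thiophene at sulfur by a peracid. The barrier is computed for the neutral sulfide and the neutral peracid in the gas phase, so it gives no rate, and this step alone does not show how a sulfide compares with its sulfoxide.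

Reading across the arrow: S3-O6 forms, H6-O5 forms, O6-H6 breaks and O6-O8 breaks; C1-O5 drops to a single bond and O8-C1 rises to a double bond.

Here is what one would expect from the structures alone. The forecaster reasoned that the ring chlorine would make S3 somewhat less nucleophilic. The methyl group on S3 should help a little. The forecaster judged that the peracid would be only moderately electrophilic at O6. The forecaster expected a barrier somewhat above that of a dialkyl sulfide. The forecaster reasoned that S3-O6 and O6-O8 would be the heart of the step. It argued that H6 should stay on O6 until O6-O8 was largely broken. The forecaster expected S3-O6 to change earlier along the path than O6-H6. The forecaster assumed that the costly part would be the work at S3 and O6-O8, and it assumed that the proton shift would be essentially barrierless. The forecaster concluded that the transition state should sit midway. The forecaster pictured a distinct second phase of the descent in which the proton would relocate, and it concluded that the path would run in two stages.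

Now the numbers. The ground rules: the level is B3LYP-D3(BJ)/def2-SVP in the gas phase, the energies are given in electronic energy and a barrier is counted from the complex of the two partners, unless something else is named. Bond orders are Wiberg bond orders in the IAO basis.

Look at S3 and O6: at 3% of the stretch of the path in which the bonds change, the electronic energy at B3LYP-D3(BJ)/def2-SVP in the gas phase is 10.5 kcal/mol above the complex of the two partners, with S3-O6 at 2.53 Å (bond order 0.09), H6-O5 at 1.77 Å (0.09), O6-H6 at 0.99 Å (0.75), O6-O8 at 1.48 Å (0.89).

Where does the transition state lie? 44% of the stretch of the path in which the bonds change lies before the transition state. The blind forecast that the transition state would be central does not hold: at the transition state the four forming and breaking bonds stand, on average, at 28% of their change in bond order; under 40% counts as early and over 60% as late, so it is early; the per cent of the stretch measures something else, the place on the way.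

How high is it? The calculation gives a 24.5 kcal/mol barrier at ωB97M-V/def2-TZVP//B3LYP-D3(BJ)/def2-SVP in the gas phase, in electronic energy, above the complex of the two partners. The path's own figure is a 17.4 kcal/mol barrier at B3LYP-D3(BJ)/def2-SVP in the gas phase, in electronic energy, above the complex of the two partners. The blind forecast of 22.0 kcal/mol for the barrier in electronic energy above the complex of the two partners at B3LYP-D3(BJ)/def2-SVP in the gas phase came out 4.6 kcal/mol too high.

Do the bonds change together or one after the other? The blind forecast that S3-O6 would change before O6-H6 along the path holds: along the path O6-H6 lags behind S3-O6. S3-O6 reaches half of its change at 53% of the stretch of the path in which the bonds change. O6-H6 reaches half of its change at 86% of that stretch.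

Now the shape of the path: the blind forecast that the path would run in two stages does not hold: along the path the bonds change in one stage.

Next H6, between O6 and O5: at 77% of the stretch of the path in which the bonds change, the electronic energy at B3LYP-D3(BJ)/def2-SVP in the gas phase is 10.0 kcal/mol above the complex of the two partners, with S3-O6 at 1.79 Å (bond order 0.84), H6-O5 at 1.50 Å (0.27), O6-H6 at 1.10 Å (0.59), O6-O8 at 2.16 Å (0.15).

The point at 77% of that stretch is not the path's end: its energy stands 45.0 kcal/mol above the minimum at the product end of the path. The full step has a -35.0 kcal/mol reaction energy at B3LYP-D3(BJ)/def2-SVP in the gas phase, in electronic energy, between the minima at the two ends of the path. Oxidised sulfur needs a larger basis than def2-SVP. With the geometries unchanged, a better level, ωB97M-V/def2-TZVP, gives this step a reaction energy of -46.5 kcal/mol.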